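The forecaster could see the structures of the reactants and the product, the bonds that change, the level and the medium. Every number of the calculation stayed hidden from it. The reaction as drawn is `CC(C)(F)[C:5]#[CH:8].C[BH:3]C>>CC(C)(F)[C:5](=[CH2:8])[B:3](C)C`. The step drawn here, read from left to right, is a hydroboration of an alkyne by a free monomeric borane, boron and hydrogen adding to one side over four centres. Partner A is `[CH:8]#[C:5]C(C)(C)F`, which bears C5 and C8, and partner B is `C[BH:3]C`, which bears B3 and H3. In the labelled structures, C5 is the internal alkyne carbon and carries a tertiary carbon with fluorine and two methyl groups, while C8 is the terminal alkyne carbon. B3 carries two methyl groups and H3. C5-B3 and C8-H3 form, B3-H3 breaks, and C5-C8 drops to a double bond. The product has boron and the tertiary group on C5 and ends in a methylene group at C8.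

From these drawings one would ask how high the barrier should be and what the transition state should look like. The forecaster reasoned that boron would arrive at C5 beside a quaternary centre, and that the two methyl groups on boron would make this orientation disfavoured. It argued that fluorine on the adjacent carbon should pull density from C5, and that this end should be the less nucleophilic one. The forecaster judged a monomeric trivalent boron to be quite reactive. It reasoned that the free-energy barrier would stem from the entropic cost of bringing two molecules together and from the penalty of this orientation. The forecaster inferred a figure for the barrier from these considerations. The forecaster pictured an early transition state with an alkyne that would hardly bend. It reasoned that boron should lead the approach through its empty orbital acting on the alkyne pi system. C5-B3 was expected to be shorter than a van der Waals contact, but should still stand well beyond its product value. B3-H3 should be stretched only slightly from its usual length.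

The geometry of the calculation comes first. The optimised structure has C5-B3 measuring 1.98 Å at the transition state. The forecast of 2.00 Å for C5-B3 was 0.02 Å too long, which counts as a hit. The same bond ends with C5-B3 measuring 1.58 Å at the product end of the path. The bond that breaks comes next: the path opens with B3-H3 measuring 1.21 Å at the reactant end of the path, and the optimised structure then has B3-H3 measuring 1.23 Å at the transition state. The forecast of 1.30 Å for B3-H3 was 0.07 Å too long, which counts as a hit. The new bond to hydrogen stands with C8-H3 measuring 2.02 Å, against C8-H3 measuring 1.09 Å at the product end of the path.

How far have the bonds come? By bond order is meant the Wiberg bond order in the IAO basis, by charge the IAO charge, at B3LYP-D3(BJ)/def2-SVP. The optimised structure carries C5-B3 with a bond order of 0.39 at the transition state, C8-H3 with a bond order of 0.06 and B3-H3 with a bond order of 0.85. In terms of progress, C5-B3 has made 36% of its change in bond order, and C8-H3 has made 6% of its change in bond order. Likewise, B3-H3 has made 12% of its change in bond order. The three forming and breaking bonds have made 18% of their change in bond order on average. The blind forecast that the transition state would be early holds: this is an early transition state. The path runs in one stage.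

Energies follow. The level is ωB97M-V/def2-TZVP//B3LYP-D3(BJ)/def2-SVP in the gas phase and the energies are given in free energy (low modes after Grimme, 1 atm), unless something else is named; a barrier is counted from the separated molecules. Pulling the partners into their final shapes has its price: the electronic distortion energy of partner B at B3LYP-D3(BJ)/def2-SVP in the gas phase, 14.2 kcal/mol, is larger than that of partner A, 5.1 kcal/mol. Set against these costs is an electronic interaction energy of -17.7 kcal/mol between the two distorted partners at the transition state at B3LYP-D3(BJ)/def2-SVP in the gas phase. The frontier orbitals of the separate partners come into the comparison next. The gap from the HOMO of partner A to the LUMO of partner B at B3LYP-D3(BJ)/def2-SVP, 7.0 eV, is smaller than the gap from the HOMO of partner B to the LUMO of partner A at B3LYP-D3(BJ)/def2-SVP, 8.8 eV. On charge, partner A has given up 0.23 e of charge at the transition state, and partner B has taken up 0.23 e of charge at the transition state. For the step as a whole, the calculation arrives at a reaction energy in free energy (low modes after Grimme, 1 atm) between the separate, relaxed molecules of the two sides at ωB97M-V/def2-TZVP//B3LYP-D3(BJ)/def2-SVP in the gas phase that comes to -34.0 kcal/mol. The height of the transition state remains, and the computed path has a 17.5 kcal/mol barrier in free energy (low modes after Grimme, 1 atm) above the separated molecules at ωB97M-V/def2-TZVP//B3LYP-D3(BJ)/def2-SVP in the gas phase. The blind forecast of 16.0 kcal/mol for the barrier in free energy (low modes after Grimme, 1 atm) above the separated molecules at ωB97M-V/def2-TZVP//B3LYP-D3(BJ)/def2-SVP in the gas phase was 1.5 kcal/mol too low, which counts as a hit.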